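`Clc1cccc([C:4]#[N+:5][O-:9])c1.COC[C:1]#[CH:6]`

Notes to self. C4 carries the meta-chlorophenyl ring and is bonded to N5, which bears O9; N5 has the formal plus charge and O9 the minus. On the other molecule, C1 carries the methoxymethyl group and is triple-bonded to C6, which carries a hydrogen. The reaction as drawn: `Clc1cccc([C:4]#[N+:5][O-:9])c1.COC[C:1]#[CH:6]>>COC[c:1]1[o:9][n:5][c:4](-c2cccc(Cl)c2)[cH:6]1`. As drawn, from left to right, this step is a 1,3-dipolar cycloaddition of a nitrile oxide to an alkyne. Two bonds form, C4-C6 and O9-C1. The product ring holds five atoms: C1, O9, N5, C4 and C6.

What would a forecaster make of the climb from these structures? The forecaster reasoned that the aryl group on C4 would conjugate with the dipole and raise the barrier slightly. The forecaster thought the meta chlorine would pull electron density from the dipole and help modestly. It expected weak donation from the methoxymethyl group through its insulating methylene. The forecaster judged that alkynes would be poorer dipolarophiles than alkenes. For the end of the path, the forecaster reasoned that two pi bonds would become two sigma bonds. It expected the new aromatic ring to add to the energy released.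

Now the numbers. The setting, unless another is named: electronic energy, ωB97M-V/def2-TZVP//B3LYP-D3(BJ)/def2-SVP, the gas phase, with a barrier measured from the separated molecules. The calculation places the saddle point at a barrier of 12.9 kcal/mol at ωB97M-V/def2-TZVP//B3LYP-D3(BJ)/def2-SVP in the gas phase, in electronic energy, above the separated molecules. The blind forecast of 13.0 kcal/mol for the barrier in electronic energy above the separated molecules at ωB97M-V/def2-TZVP//B3LYP-D3(BJ)/def2-SVP in the gas phase came out 0.1 kcal/mol too high, which counts as a hit.

Next, the kinds of energy, one at a time. With zero-point energy included comes a barrier of 13.3 kcal/mol at ωB97M-V/def2-TZVP//B3LYP-D3(BJ)/def2-SVP in the gas phase, in electronic energy with zero-point energy, above the separated molecules. Enthalpy gives a barrier of 13.1 kcal/mol at ωB97M-V/def2-TZVP//B3LYP-D3(BJ)/def2-SVP in the gas phase, in enthalpy, above the separated molecules. Free energy stands at a barrier of 25.3 kcal/mol at ωB97M-V/def2-TZVP//B3LYP-D3(BJ)/def2-SVP in the gas phase, in free energy (harmonic, 1 atm), above the separated molecules. The Grimme treatment of the low modes gives a barrier of 26.5 kcal/mol at ωB97M-V/def2-TZVP//B3LYP-D3(BJ)/def2-SVP in the gas phase, in free energy (low modes after Grimme, 1 atm), above the separated molecules.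

The standard state says at which reference concentration or pressure a free energy is counted: a molar concentration for a dissolved species, a fixed pressure for a gas. On the molar footing the calculation has a barrier of 23.4 kcal/mol at ωB97M-V/def2-TZVP//B3LYP-D3(BJ)/def2-SVP in the gas phase, in free energy (harmonic, 1 M), above the separated molecules. The Grimme version of that reads as a barrier of 24.6 kcal/mol at ωB97M-V/def2-TZVP//B3LYP-D3(BJ)/def2-SVP in the gas phase, in free energy (low modes after Grimme, 1 M), above the separated molecules.

From where is the count made? The two molecules can also start from the complex they form. From that zero the calculation arrives at a barrier of 17.0 kcal/mol at ωB97M-V/def2-TZVP//B3LYP-D3(BJ)/def2-SVP in the gas phase, in electronic energy, above the complex of the two partners. The free-energy counterpart is a barrier of 20.4 kcal/mol at ωB97M-V/def2-TZVP//B3LYP-D3(BJ)/def2-SVP in the gas phase, in free energy (harmonic, 1 atm), above the complex of the two partners, and the Grimme one is a barrier of 18.7 kcal/mol at ωB97M-V/def2-TZVP//B3LYP-D3(BJ)/def2-SVP in the gas phase, in free energy (low modes after Grimme, 1 atm), above the complex of the two partners.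

How far apart do the two zeros lie? Counted from the complex of the two partners the barrier in electronic energy at B3LYP-D3(BJ)/def2-SVP in the gas phase is 5.7 kcal/mol higher than counted from the separated molecules. The depth of the complex is no sharp number here: in a double-zeta basis close partners borrow each other's basis functions, and that lowers both the complex and the transition state by a few kcal/mol against the separated molecules.

Now where the step leads. The path closes with a reaction energy of -77.7 kcal/mol at B3LYP-D3(BJ)/def2-SVP in the gas phase, in electronic energy, between the minima at the two ends of the path. The same two minima show a reaction energy of -82.5 kcal/mol at ωB97M-V/def2-TZVP//B3LYP-D3(BJ)/def2-SVP in the gas phase, in electronic energy, between the minima at the two ends of the path. The calculation also has a reaction energy of -86.7 kcal/mol at ωB97M-V/def2-TZVP//B3LYP-D3(BJ)/def2-SVP in the gas phase, in electronic energy, between the separate, relaxed molecules of the two sides. The blind forecast of -66.0 kcal/mol for the reaction energy in electronic energy between the separate, relaxed molecules of the two sides at ωB97M-V/def2-TZVP//B3LYP-D3(BJ)/def2-SVP in the gas phase came out 20.7 kcal/mol too high.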